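Start with what sits on the reacting atoms in `Clc1ccc([CH:5]=[N+:9]=[N-:2])cc1.C[C:4]1=[CH:1]C1>>C[C@:4]12C[C@H:1]1[N:2]=[N:9][C@@H:5]2c1ccc(Cl)cc1`. What do you see at C5? You see a hydrogen and a phenyl ring, and that ring carries a chlorine at the position opposite C5. C5 is doubly bonded to N9, and N9 is doubly bonded to the terminal nitrogen N2, with a formal plus charge drawn on N9 and a formal minus charge on N2. N2 bears no further group. Now turn to the other molecule. C4 and C1 are the two doubly bonded carbons of a three-membered ring, and a methylene group closes that ring by bonding to both of them. C4 carries a methyl group, and C1 carries a hydrogen.

As drawn, from left to right, this step is a 1,3-dipolar cycloaddition of a diazo compound to an alkene.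

What happens, bond by bond? You take C5 and N2, the two ends of the diazo unit, and join them to the two carbons of the alkene. C5-C4 forms and N2-C1 forms, so you count two new bonds, and no bond breaks. C5-N9 drops to a single bond, and C4-C1 drops to a single bond. What about N2-N9? It is drawn as a double bond on both sides of the arrow, and the formal charges on N9 and N2 are gone from the product. Which atoms make up the reacting ring? At the saddle point, C5, N9, N2, C1 and C4 form a ring of five atoms.

And what does each reacting carbon bear in the product? C5 keeps its hydrogen and its chlorophenyl ring, and it is bonded to N9 and C4. C4 has four carbon neighbours: the methyl group, the methylene group, C1 and C5. C1 keeps its hydrogen and the methylene group, and it is bonded to C4 and N2. The three-membered ring of C4, C1 and the methylene group is still there as drawn. How far have the two new bonds come at the saddle point, and where does this step stand among its like?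

How far a bond has come means the share that it has made of its change in Wiberg bond order between the path's two ends; energies are electronic, at B3LYP-D3(BJ)/def2-SVP, in the gas phase, counted from the complex of the two partners. The step has a barrier of 14.4 kcal/mol and a reaction energy of -45.7 kcal/mol. At the saddle point C5-C4 measures 2.34 Å (bond order 0.26) and N2-C1 measures 2.30 Å (bond order 0.26). 26%: so far, on the mean, the two forming bonds have come at the saddle point; over 657 steps of the class, computed alike, the median is 34%, and the middle eight tenths run from 27% to 39%: this step lies at the lower edge of that span, within a point of its end. Halved at the median of their reaction energies, -23.3 kcal/mol, these steps show a median of 32% at the saddle points of the more downhill half and of 37% in the other half: in this class the bonds have come less far at the saddle points of the more downhill steps; this step is of the more downhill half. Beside two other classes computed alike, from the most downhill on, each with its median reaction energy and the median of how far the bonds have come at its saddle points: 118 steps of the kind a 1,3-dipolar cycloaddition of a nitrile oxide to an alkyne: -76.2 kcal/mol, 18%; this step's own class, 657 steps: -23.3 kcal/mol, 34%; 508 steps of the kind a [1,5]-sigmatropic hydrogen shift: -3.4 kcal/mol, 49%. A next step of this step's class has 7 points to allow for around the class's median: eight of ten or more of its steps keep within that; less far the more downhill that next step is. With the geometries unchanged, a better level, ωB97M-V/def2-TZVP, gives this step a reaction energy of -54.6 kcal/mol. At ωB97M-V/def2-TZVP the median reaction energy for this step's class would be about -31 kcal/mol in place of -23.3 kcal/mol.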